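`O=[C:7]=[N:5]C/[N:6]=[CH:8]\O`

Four atoms, N5, C7, C8 and N6, make up the ring of reacting atoms at the saddle point. In the open-chain reactant `O=[C:7]=[N:5]C/[N:6]=[CH:8]\O` they belong to two double bonds. N5 and C7 are the nitrogen and the carbon of an isocyanate group. N6 and C8 are the nitrogen and the carbon of an imine whose carbon bears a hydroxyl group. A single methylene carbon links N5 to N6. In this step C8-C7 forms and N6-N5 forms. C8-N6 drops to a single bond, and N5-C7 drops to a single bond. The carbonyl oxygen on C7 and the hydroxyl group on C8 keep their places.

The product `O=[C:7]1[N:5]2C[N:6]2[C@H:8]1O` is bicyclic. A three-membered ring holds the two nitrogen atoms and the methylene carbon. A four-membered ring holds the two nitrogen atoms, the carbonyl carbon and the hydroxyl-bearing carbon. The two rings share the new nitrogen-nitrogen bond.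

The saddle point and the minima on both sides of it were optimised at B3LYP-D3(BJ)/def2-SVP, and every other level enters as a single point on those structures. How high is the barrier of this closure, and how does its value depend on the level that evaluates it? What does the product cost against the open chain? A convention comes first: unless something else is named, an energy here is an electronic energy at B3LYP-D3(BJ)/def2-SVP in the gas phase, and a barrier is counted from the minimum at the reactant end of the path.

For the barrier, keeping the structures of the saddle point and of the minima on both sides as B3LYP-D3(BJ)/def2-SVP gave them, the barrier in electronic energy above the minimum at the reactant end of the path in the gas phase is 83.2 kcal/mol at B3LYP-D3(BJ)/def2-SVP, 83.6 kcal/mol at B3LYP/def2-SVP, 85.9 kcal/mol at M06-2X/def2-TZVP and 81.8 kcal/mol at ωB97M-V/def2-TZVP.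

The reaction energies stand apart from the barriers. The geometry's own level yields a reaction energy of 64.1 kcal/mol in electronic energy between the minima at the two ends of the path at B3LYP-D3(BJ)/def2-SVP in the gas phase. Leaving out the dispersion term gives a reaction energy of 64.2 kcal/mol in electronic energy between the minima at the two ends of the path at B3LYP/def2-SVP//B3LYP-D3(BJ)/def2-SVP in the gas phase. The next single point returns a reaction energy of 57.4 kcal/mol in electronic energy between the minima at the two ends of the path at M06-2X/def2-TZVP//B3LYP-D3(BJ)/def2-SVP in the gas phase. The remaining one furnishes a reaction energy of 55.2 kcal/mol in electronic energy between the minima at the two ends of the path at ωB97M-V/def2-TZVP//B3LYP-D3(BJ)/def2-SVP in the gas phase.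

The shifts of the barrier against the geometry's own level come in the same order. As for dispersion, at B3LYP-D3(BJ)/def2-SVP, in electronic energy, the D3(BJ) dispersion term moves the barrier, counted from the minimum at the reactant end of the path, by 0.5 kcal/mol, which counts as about the same. Next, in electronic energy in the gas phase, the change from B3LYP-D3(BJ)/def2-SVP to M06-2X/def2-TZVP//B3LYP-D3(BJ)/def2-SVP raises the barrier, counted from the minimum at the reactant end of the path, by 2.8 kcal/mol. Finally, in electronic energy in the gas phase, the change from B3LYP-D3(BJ)/def2-SVP to ωB97M-V/def2-TZVP//B3LYP-D3(BJ)/def2-SVP lowers the barrier, counted from the minimum at the reactant end of the path, by 1.4 kcal/mol.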